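`O=[c:6]1[o:8][n:7][n:1][nH:4]1`

I start with the ring in which the bonds change. At the saddle point the reacting atoms form a ring of five atoms: N4, N1, N7, O8 and C6. The same five atoms make up the ring of the reactant `O=[c:6]1[o:8][n:7][n:1][nH:4]1`. C6 also carries an oxygen outside the ring. N4 carries a hydrogen.

Now I trace the step. The whole of it is `O=[c:6]1[o:8][n:7][n:1][nH:4]1>>[N+:7](=[N-:1])=[O:8].O=[C:6]=[NH:4]`. Two ring bonds go. N4-N1 breaks. C6-O8 breaks. That splits the five atoms into two fragments. N1, N7 and O8 stay joined and leave as `[N-]=[N+]=O`. C6 and N4 stay joined, keep the outer oxygen and the hydrogen, and leave as `[NH:4]=[C:6]=O`. In the drawings C6-N4 rises to a double bond, and so does N7-O8. One ring, two cuts, two small molecules. I commit to that picture.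

The geometries come next. The saddle point and the minima on both sides were optimised at B3LYP-D3(BJ)/def2-SVP in the gas phase. The other levels are single points on those geometries. What do I want to know? How high is the climb at the geometry's own level? What do the other two levels make of it? What does each give for the reaction energy? By how much does the barrier move with the level?

A convention before any energy: unless something else is named, an energy here is an electronic energy at B3LYP-D3(BJ)/def2-SVP in the gas phase, and a barrier is counted from the minimum at the reactant end of the path.

Barriers come before anything else. The calculation gives a 37.0 kcal/mol barrier in electronic energy above the minimum at the reactant end of the path at B3LYP-D3(BJ)/def2-SVP in the gas phase. With the dispersion term left out, it gives a 37.2 kcal/mol barrier in electronic energy above the minimum at the reactant end of the path at B3LYP/def2-SVP//B3LYP-D3(BJ)/def2-SVP in the gas phase. With the other functional and basis set, it gives a 44.0 kcal/mol barrier in electronic energy above the minimum at the reactant end of the path at ωB97M-V/def2-TZVP//B3LYP-D3(BJ)/def2-SVP in the gas phase.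

Now the reaction energies, in the same order. The calculation gives a reaction energy of -6.1 kcal/mol in electronic energy between the minima at the two ends of the path at B3LYP-D3(BJ)/def2-SVP in the gas phase. Next it gives a reaction energy of -7.2 kcal/mol in electronic energy between the minima at the two ends of the path at B3LYP/def2-SVP//B3LYP-D3(BJ)/def2-SVP in the gas phase. Then it gives a reaction energy of -2.9 kcal/mol in electronic energy between the minima at the two ends of the path at ωB97M-V/def2-TZVP//B3LYP-D3(BJ)/def2-SVP in the gas phase.

The shifts against the geometry's own level remain. According to the calculation, going from B3LYP-D3(BJ)/def2-SVP to B3LYP/def2-SVP//B3LYP-D3(BJ)/def2-SVP, in electronic energy in the gas phase, moves the barrier, counted from the minimum at the reactant end of the path, by 0.1 kcal/mol, which counts as about the same. According to the calculation, going from B3LYP-D3(BJ)/def2-SVP to ωB97M-V/def2-TZVP//B3LYP-D3(BJ)/def2-SVP, in electronic energy in the gas phase, raises the barrier, counted from the minimum at the reactant end of the path, by 6.9 kcal/mol.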